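Two bonds have to break in `O=C(C(F)(F)F)[C:6]1=[CH:10][C@H:5]2[CH:2]=[CH:8][C@@H:3]1[CH2:9][CH2:1]2>>O=C(C(F)(F)F)[c:6]1[cH:10][cH:5][cH:2][cH:8][cH:3]1.[CH2:9]=[CH2:1]`: C5-C1 and C3-C9. As drawn, from left to right, this step is a retro-Diels-Alder loss of an alkene from a bicyclooctadiene to an arene. The reactant `O=C([C:6]1=[CH:10][C@H:5]2[CH:2]=[CH:8][C@@H:3]1[CH2:9][CH2:1]2)C(F)(F)F` is a bicyclic ketone with two bridgehead carbons, C5 and C3, each carrying one hydrogen. Three two-carbon bridges span these bridgeheads: C10 and C6 joined by a double bond, C2 and C8 joined by a double bond, and the saturated pair C9 and C1. The trifluoroacetyl group stands on C6, the alkene carbon bonded to bridgehead C3. The product side holds two molecules: the phenyl trifluoromethyl ketone `O=C([c:6]1[cH:10][cH:5][cH:2][cH:8][cH:3]1)C(F)(F)F` and ethene `[CH2:9]=[CH2:1]`. Loss of C5-C1 and C3-C9 cuts the saturated bridge away from both bridgeheads. No bond forms between atoms that are unbonded in the reactant; what is new on the product side lies in bonds already drawn. C9-C1, a single bond between two methylene carbons in the reactant, rises to a double bond. C5-C10, C5-C2, C6-C3 and C3-C8, drawn single in the reactant, gain double-bond character as bonds of the benzene ring. C10-C6 and C8-C2, drawn double in the reactant, become bonds of that same ring. The class is one in which one molecule becomes two; each reaction energy is the difference between the separate, relaxed molecules of the two sides: what the product side has, less what the reactant side has; a single level serves throughout, B3LYP-D3(BJ)/def2-SVP in the gas phase, for geometries and harmonic frequencies too. This step's reaction energy is 0.5 kcal/mol in electronic energy and -4.0 kcal/mol with zero-point energy: a correction of -4.5 kcal/mol. Zero-point energy is what vibrations hold even at absolute zero; one molecule ends as two, so some vibrations have turned into free motion, and the product side holds less zero-point energy. Taking every class together, over 8,144 computed steps in which one molecule becomes two, none larger than 24 non-hydrogen atoms, the correction has a median of -3.8 kcal/mol, and four in five lie between -5.0 kcal/mol and -2.4 kcal/mol; without a class to go by, the estimate is the electronic reaction energy less 3.8 kcal/mol, give or take 1.4 kcal/mol. The 149 steps counted for this class have their median correction at -4.4 kcal/mol, and four in five of the corrections lie between -4.9 kcal/mol and -3.6 kcal/mol; this step lies inside that range. To estimate the reaction energy with zero-point energy of a further step of this class, take 4.4 kcal/mol off its electronic reaction energy and allow 0.8 kcal/mol, that range's farthest reach from its median; the margins told here describe the correction's spread, not the reaction energy's accuracy. Here the rule by the count of molecules yields -3.3 kcal/mol and the calculation -4.0 kcal/mol: a gap of 0.7 kcal/mol, inside that rule's margin of 1.4 kcal/mol. By the class's rule the estimate is 0.5 kcal/mol less 4.4 kcal/mol, or -3.9 kcal/mol: a gap of 0.1 kcal/mol to the computed -4.0 kcal/mol, inside that rule's margin of 0.8 kcal/mol; here the class's rule comes nearer.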